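I start with what stays the same. Every bond at the start is there at the end, and both ends are drawn alike. Here is the molecule: `[c:2]1(ccc[c:10]([Cl:5])[c:8]1-[c:4]1[c:7](co[n:1]1)[NH:9]C(OCc1c(Cl)cccc1F)=O)[Cl:3]`. I look for the moving part. It is the single bond C4-C8, joining the five-membered ring to the six-membered ring. What happens here is a rotation about the bond between two aromatic rings, by way of the flat form. Of the four atoms beside the axis, N1 is bare, C7 bears a nitrogen substituent, C10 bears a chlorine and C2 bears a chlorine. The origin of both energies and geometries is OrbMol v2, a neural network potential.

The forecaster saw a ring with chlorine on both flanks joined to a five-membered ring with unequal flanks, and took the rest geometry to be strongly twisted. Near perpendicular, the chlorines sat above and below the five-membered ring, clear of N1 and N9, yet some conjugation across the bond pulled a little towards the plane, and the forecaster settled on a twist somewhat short of a right angle. In the flat form both chlorines had to pass at once. Cl3 would meet the lone pair of N1 at a modest cost, and Cl5 would run into the substituent on C7, which the forecaster took to be the main clash. The wide exterior angles of the five-membered ring, a carbamate nitrogen free to bend out of the way, a stretching C4-C8 bond and opening ring angles all softened it, and regained conjugation returned a little energy. A six-membered analogue seemed dearer and the bare flank at N1 helped further, and the forecaster committed to a middling barrier with a visibly buckled flat saddle.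

Now I follow the path. The twist of one ring against the other moves from about 70° through 3° at the transition state to about 75°. For the twist at the start the guess, 70°, equals what was computed. I check the pass itself. At the transition state C7 faces C10 and N1 faces C2. The dihedral angle C7-C4-C8-C2 measures -179° at the saddle. Then I look at the ring edges. Where C7 passes C10, H9···Cl5 closes to 2.73 Å in the transition structure. On the edge where N1 faces C2, the closest contact at the transition state is N1···Cl3 at 2.72 Å. The group joined through N9-C7 turns as well. I check the frame. C4-C8 is 1.51 Å at the transition state, against 1.48 Å before the turn and 1.48 Å after the turn. At the transition state the angle C4-C8-C10 comes to 125°; it is 121° before the turn and 120° after the turn.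

Now the energy. The potential approximates ωB97M-V in def2-TZVPD. I keep that in mind. The measure is gas-phase electronic energy, from the starting minimum. The path crosses a 20.5 kcal/mol barrier. The path began from a single initial conformer. The forecast of 15.0 kcal/mol for the barrier was 5.5 kcal/mol too low. The step ends 1.1 kcal/mol above its start. I note 19.4 kcal/mol for the reverse step. I stop here, with the turn I followed. One ring is symmetric about the axis in the drawing, so a turn in the opposite sense brings equivalent atoms together; it was not computed.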